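`C[C:1](=[O:5])[C:7](C(F)F)=[C:9]=[O:8].[CH2:10]=[O:6]`

The ketene carbon C7 carries a difluoromethyl group and is bonded to the central ketene carbon C9 and to the carbonyl carbon C1. C1 bears a methyl group and the carbonyl oxygen O5, and C9 bears O8. The partner is plain formaldehyde, with C10 doubly bonded to O6. The reaction as drawn is `C[C:1](=[O:5])[C:7](C(F)F)=[C:9]=[O:8].[CH2:10]=[O:6]>>C[C:1]1=[C:7](C(F)F)[C:9](=[O:8])[O:6][CH2:10][O:5]1`. The step drawn here, read from left to right, is a [4+2] cycloaddition of an alpha-oxoketene with a carbonyl compound to a 1,3-dioxin-4-one. Two bonds form, O5-C10 and C9-O6. C1-C7 rises to a double bond, while C7-C9 and C10-O6 each drop to a single bond, and O5-C1 also drops to a single bond. The product is drawn with a six-membered ring.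

The forecaster reasoned that the central ketene carbon C9 was strongly electrophilic. It thought the difluoromethyl group would pull electron density further out of the conjugated system. Attack of O6 on C9 should be easy on that account. It judged that a nearly planar approach would need small distortion energy. The barrier should then reflect mainly the cost of bringing the two molecules together. The forecaster argued that the ketene double bond and the formaldehyde double bond would give way to two strong single bonds. Ketenes were thought to be high-energy species, so the ring closure should clearly release energy.

The level is ωB97M-V/def2-TZVP//B3LYP-D3(BJ)/def2-SVP in the gas phase and the energies are given in electronic energy, unless something else is named; a barrier is counted from the separated molecules. The calculation gives a barrier of 4.0 kcal/mol in electronic energy above the separated molecules at ωB97M-V/def2-TZVP//B3LYP-D3(BJ)/def2-SVP in the gas phase. For this climb, the blind forecast of 11.0 kcal/mol for the barrier in electronic energy above the separated molecules at ωB97M-V/def2-TZVP//B3LYP-D3(BJ)/def2-SVP in the gas phase was 7.0 kcal/mol too high.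

One saddle point can be quoted as several numbers, so the kind of energy comes next. Zero-point energy is the first addition, and the step then shows a barrier of 6.5 kcal/mol in electronic energy with zero-point energy above the separated molecules at ωB97M-V/def2-TZVP//B3LYP-D3(BJ)/def2-SVP in the gas phase. The enthalpy of activation is the heat content of the saddle point minus that of the starting molecules, with vibrational and thermal terms included. That view of the step shows a barrier of 5.2 kcal/mol in enthalpy above the separated molecules at ωB97M-V/def2-TZVP//B3LYP-D3(BJ)/def2-SVP in the gas phase. The harmonic treatment of free energy gives a barrier of 20.4 kcal/mol in free energy (harmonic, 1 atm) above the separated molecules at ωB97M-V/def2-TZVP//B3LYP-D3(BJ)/def2-SVP in the gas phase. Grimme's handling of the low modes gives a barrier of 19.2 kcal/mol in free energy (low modes after Grimme, 1 atm) above the separated molecules at ωB97M-V/def2-TZVP//B3LYP-D3(BJ)/def2-SVP in the gas phase. A chemist thinking in concentrations will want the molar standard state, which comes with a barrier of 18.5 kcal/mol in free energy (harmonic, 1 M) above the separated molecules at ωB97M-V/def2-TZVP//B3LYP-D3(BJ)/def2-SVP in the gas phase. Its low-mode counterpart is a barrier of 17.4 kcal/mol in free energy (low modes after Grimme, 1 M) above the separated molecules at ωB97M-V/def2-TZVP//B3LYP-D3(BJ)/def2-SVP in the gas phase.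

The other starting point is the complex of the two partners at the reactant end of the path. Here the calculation finds a barrier of 8.6 kcal/mol in electronic energy above the complex of the two partners at ωB97M-V/def2-TZVP//B3LYP-D3(BJ)/def2-SVP in the gas phase. The same saddle point has a barrier of 12.3 kcal/mol in free energy (harmonic, 1 M) above the complex of the two partners at ωB97M-V/def2-TZVP//B3LYP-D3(BJ)/def2-SVP in the gas phase. Counted from the complex of the two partners the barrier in electronic energy at B3LYP-D3(BJ)/def2-SVP in the gas phase is 5.6 kcal/mol higher than counted from the separated molecules. The depth of the complex is no sharp number here: in a double-zeta basis close partners borrow each other's basis functions, and that lowers both the complex and the transition state by a few kcal/mol against the separated molecules.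

The path ends with a reaction energy in electronic energy between the minima at the two ends of the path at ωB97M-V/def2-TZVP//B3LYP-D3(BJ)/def2-SVP in the gas phase that comes to -32.8 kcal/mol. The path also has a reaction energy in electronic energy between the minima at the two ends of the path at B3LYP-D3(BJ)/def2-SVP in the gas phase that comes to -33.0 kcal/mol. The two sides show a reaction energy in electronic energy between the separate, relaxed molecules of the two sides at ωB97M-V/def2-TZVP//B3LYP-D3(BJ)/def2-SVP in the gas phase that comes to -37.3 kcal/mol. The blind forecast of -30.0 kcal/mol for the reaction energy in electronic energy between the separate, relaxed molecules of the two sides at ωB97M-V/def2-TZVP//B3LYP-D3(BJ)/def2-SVP in the gas phase was 7.3 kcal/mol too high.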